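Trust only what is drawn. At the reactant end of the path stand two molecules, and the reaction as drawn is `Br[C:6]#[N+:7][O-:5].C[C:3](C)=[N:1]C(F)(F)F>>C[C:3]1(C)[O:5][N:7]=[C:6](Br)[N:1]1C(F)(F)F`. As drawn, from left to right, this step is a 1,3-dipolar cycloaddition of a nitrile oxide to an imine.

Check the atoms one at a time. One molecule, `Br[C:6]#[N+:7][O-:5]`, is a chain of four heavy atoms: a bromine on C6, C6 joined by a triple bond to N7, and N7 joined by a single bond to O5. N7 bears the formal positive charge and O5 the formal negative one. The other molecule, `C[C:3](C)=[N:1]C(F)(F)F`, has C3 carrying two methyl groups and a double bond to N1, and N1 carries the trifluoromethyl group.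

Now the other side of the arrow, `C[C:3]1(C)[O:5][N:7]=[C:6](Br)[N:1]1C(F)(F)F`. Here O5 is bonded to C3, and C6 is bonded to N1. Count round the drawn ring: C3, O5, N7, C6, N1. It has five members. C3 keeps both methyl groups, C6 keeps the bromine, and N1 keeps the trifluoromethyl group. The formal charges on N7 and O5 are gone.

Two new bonds, then: C6-N1 forms and O5-C3 forms. N1-C3 drops to a single bond. C6-N7 is drawn triple on the left and double on the right. O5-N7 is drawn single on both sides.

Energies need terms: barriers are counted from the complex of the two partners; unless something else is named they are given in electronic energy, in the gas phase, at B3LYP-D3(BJ)/def2-SVP. Bond orders need them too: bond orders are Wiberg bond orders in the IAO basis.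

Now to the path itself. Where does the transition state lie? The transition state lies at 30% of the stretch of the path in which the bonds change. What separates C6 from N1 at that spot, and O5 from C3? At 30% of the stretch of the path in which the bonds change the electronic energy at B3LYP-D3(BJ)/def2-SVP in the gas phase is 13.7 kcal/mol above the complex of the two partners, with C6-N1 at 2.10 Å (bond order 0.29), O5-C3 at 2.27 Å (0.21).

How high is the barrier, then? The step has a barrier of 13.7 kcal/mol in electronic energy above the complex of the two partners at B3LYP-D3(BJ)/def2-SVP in the gas phase. Beside it stands a barrier of 16.1 kcal/mol in electronic energy above the complex of the two partners at ωB97M-V/def2-TZVP//B3LYP-D3(BJ)/def2-SVP in the gas phase.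

How far have the bond changes come at the transition state? Judged by how far the bond changes have come at the transition state, 25% on average (under 40% early, over 60% late), the transition state is early; the per cent of the stretch says where it lies on the way, which is another measure. The path runs in one stage.

What remains of the distance between C6 and N1, and between O5 and C3, near the close of the stretch? At 96% of the stretch of the path in which the bonds change the electronic energy at B3LYP-D3(BJ)/def2-SVP in the gas phase is 26.7 kcal/mol below the complex of the two partners, with C6-N1 at 1.46 Å (bond order 0.99), O5-C3 at 1.51 Å (0.86). At 96% of that stretch the path is not yet at its end: the energy there lies 7.5 kcal/mol above the minimum at the product end of the path. The step has a reaction energy of -34.2 kcal/mol in electronic energy between the minima at the two ends of the path at B3LYP-D3(BJ)/def2-SVP in the gas phase.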